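`COB(OC)[C:8]1=[CH:3][C@H:1]2[O:7][C:5](=O)[C@:9]1(C(F)(F)F)[CH:11]=[CH:4]2>>O=[C:5]=[O:7].COB(OC)[c:8]1[c:9](C(F)(F)F)[cH:11][cH:4][cH:1][cH:3]1`

`O=[C:5]1[O:7][C@@H:1]2[CH:4]=[CH:11][C@@:9]1(C(F)(F)F)[C:8](C(F)(F)F)=[CH:3]2>>O=[C:5]=[O:7].FC(F)(F)[c:9]1[cH:11][cH:4][cH:1][cH:3][c:8]1C(F)(F)F`

Taken from left to right as drawn, the one reaction is a retro-Diels-Alder loss of carbon dioxide from the bicyclic adduct of a 2-pyrone and an alkyne and so is the other.

One group separates the two starting materials: the dimethoxyboryl member carries a dimethoxyboryl group on C8, and the trifluoromethyl member carries a trifluoromethyl group on that carbon. On the left-hand side of each reaction stands one bicyclic molecule, a carbon ring of C1, C3, C8, C9, C11 and C4, with O7 and the carbonyl carbon C5 bridging C1 and C9. On the right-hand side stand two molecules: carbon dioxide, which holds C5 and O7, and a benzene ring built from the six ring carbons. Two bonds of the left-hand side are gone on the right: C9-C5 and C1-O7. O7-C5 rises to a double bond in carbon dioxide. In the ring, C8-C3 and C11-C4 are drawn double on the left, and C9-C11, C9-C8, C4-C1 and C1-C3 are drawn single; on the right these six are the bonds of the benzene ring. The changed group stands on C8, an end of the ring bonds C9-C8 and C8-C3. That carbon is next to C9, one end of the breaking C9-C5 bond, and two bonds away from C1, one end of the breaking C1-O7 bond. On the right-hand side the group stands on C8 of the benzene ring, beside C9.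

For both members the reaction energy is taken between the separate, relaxed molecules of the two sides, right-hand side less left-hand side; a difference of 1.0 kcal/mol or less is too close to call; above that, the lower reaction energy is the more negative or less positive one; the reaction energies compared come from the single level B3LYP-D3(BJ)/def2-SVP, for the gas phase; the four numbers rest on the structures optimised at B3LYP-D3(BJ)/def2-SVP, on which the harmonic frequencies are computed at the same level; free energy is meant at 298.15 K, with each molecule as an ideal gas at 1 atm; one molecule ends as two in both reactions: translation and rotation are gained at the cost of vibration, a gain of entropy that the free energy counts and the electronic energy does not. Taken in electronic energy, the reaction energy is -48.1 kcal/mol in the dimethoxyboryl member's case and -50.4 kcal/mol in the trifluoromethyl member's; the two differ by 2.3 kcal/mol, with the trifluoromethyl member the lower. In free energy the reaction energy of the dimethoxyboryl member is -61.2 kcal/mol and that of the trifluoromethyl member -63.3 kcal/mol; the trifluoromethyl member's reaction energy is the lower of the two, by 2.1 kcal/mol. Run the trifluoromethyl member's reaction forwards and the dimethoxyboryl member's backwards, on paper: the energy of that exchange is the trifluoromethyl member's reaction energy less the dimethoxyboryl member's. As the kind of energy changes, the dimethoxyboryl member's reaction energy shifts by -13.1 kcal/mol, the trifluoromethyl member's by -12.9 kcal/mol; the difference reads -2.3 kcal/mol in electronic energy and -2.1 kcal/mol in free energy and so changes by 0.2 kcal/mol. From 245 reactions of this class 326 pairs were formed and counted: the median sizes are 13.4 kcal/mol for the shift of a reaction energy and 0.4 kcal/mol for the change of a difference; in eight pairs out of ten the change stays at 0.8 kcal/mol or less; of 247 pairs with a lower member in electronic energy, that member is still the lower in free energy in 213, the other one in none, and the call is too close in 34; that count includes this pair. In the case of one more pair from this class, no correction is applied: the difference in electronic energy is taken over in free energy, and eight times out of ten that misses by 0.8 kcal/mol or less; of the 247 ranked pairs the ranking survives in 213; one reaction energy alone shifts by 13.4 kcal/mol in the median, at least double the 0.4 kcal/mol of a difference; the counts compare one setting with the other and give no verdict on the harmonic treatment. Held against that rule, this pair's difference changes by 0.2 kcal/mol, within the rule's 0.8 kcal/mol; the ranking is the same both times: the trifluoromethyl member lies lower in electronic energy and in free energy.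

How often such an estimate holds was counted on some computed cases of the class; for further cases it may hold less often.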